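I read the bonds to be made and broken off `CC(=O)/[C:4](=[CH:8]\COC[CH:9]=[CH2:1])[CH:5]=[CH2:2]>>CC(=O)[C:4]1=[CH:5][CH2:2][CH2:1][C@H:9]2COC[C@@H:8]21`. C8-C9 forms. C2-C1 forms. Nothing has to come apart: every pair of atoms joined in the reactant stays joined in the product. C8-C4 drops to a single bond. C5-C2 drops to a single bond. C9-C1 drops to a single bond. C4-C5 rises to a double bond. As drawn, from left to right, this step is an intramolecular Diels-Alder reaction.

Now the rings as drawn. In the product, C8, C4, C5, C2, C1 and C9 make a six-membered carbon ring. C8 and C9 also belong to a five-membered ring, closed by two methylene groups and the ring oxygen. The acetyl group stays on C4.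

Next, where the geometries come from. The saddle point and the minima on both sides were optimised at B3LYP-D3(BJ)/def2-SVP, and every other level is a single point on those geometries. The optimised saddle point has a trans ring fusion. I have three open questions. How high is the barrier at the geometry's own level? What does each other level give for this one saddle point? How far does each value stand from the reference?

I need an energy now. Unless something else is named, an energy here is an electronic energy at B3LYP-D3(BJ)/def2-SVP in the gas phase and a barrier is counted from the reactant at its lowest located minimum. I take as my reference a 16.8 kcal/mol barrier in electronic energy above the reactant at its lowest located minimum at B3LYP-D3(BJ)/def2-SVP in the gas phase. The basis set alone changes in the next level, which gives a 16.9 kcal/mol barrier in electronic energy above the reactant at its lowest located minimum at B3LYP-D3(BJ)/6-31G(d)//B3LYP-D3(BJ)/def2-SVP in the gas phase. Now I keep the reference basis set and take another density functional, and I get a 14.3 kcal/mol barrier in electronic energy above the reactant at its lowest located minimum at PBE0-D3(BJ)/def2-SVP//B3LYP-D3(BJ)/def2-SVP in the gas phase. Three levels remain, each with another functional and another basis set. I take them one at a time. One of them gives a 21.7 kcal/mol barrier in electronic energy above the reactant at its lowest located minimum at M06-2X/def2-TZVP//B3LYP-D3(BJ)/def2-SVP in the gas phase. Another gives a 22.4 kcal/mol barrier in electronic energy above the reactant at its lowest located minimum at ωB97M-V/def2-TZVP//B3LYP-D3(BJ)/def2-SVP in the gas phase. The remaining one gives a 23.2 kcal/mol barrier in electronic energy above the reactant at its lowest located minimum at ωB97X-D/6-311+G(d,p)//B3LYP-D3(BJ)/def2-SVP in the gas phase.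

Now I turn to the product against the reactant, in the same order of levels. I begin with a reaction energy that comes to -41.2 kcal/mol in electronic energy between the reactant and the product, each at its lowest located minimum at B3LYP-D3(BJ)/def2-SVP in the gas phase. The next entry is a reaction energy that comes to -40.8 kcal/mol in electronic energy between the reactant and the product, each at its lowest located minimum at B3LYP-D3(BJ)/6-31G(d)//B3LYP-D3(BJ)/def2-SVP in the gas phase. After it I write down a reaction energy that comes to -52.1 kcal/mol in electronic energy between the reactant and the product, each at its lowest located minimum at PBE0-D3(BJ)/def2-SVP//B3LYP-D3(BJ)/def2-SVP in the gas phase. Then comes a reaction energy that comes to -40.6 kcal/mol in electronic energy between the reactant and the product, each at its lowest located minimum at M06-2X/def2-TZVP//B3LYP-D3(BJ)/def2-SVP in the gas phase. I add a reaction energy that comes to -42.9 kcal/mol in electronic energy between the reactant and the product, each at its lowest located minimum at ωB97M-V/def2-TZVP//B3LYP-D3(BJ)/def2-SVP in the gas phase. My list closes with a reaction energy that comes to -43.2 kcal/mol in electronic energy between the reactant and the product, each at its lowest located minimum at ωB97X-D/6-311+G(d,p)//B3LYP-D3(BJ)/def2-SVP in the gas phase.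

That leaves my third question, and I go back to the barriers, level by level. I begin with the level that changes the basis set alone: with B3LYP-D3(BJ)/def2-SVP as the reference, B3LYP-D3(BJ)/6-31G(d)//B3LYP-D3(BJ)/def2-SVP moves the barrier, counted from the reactant at its lowest located minimum, by no more than 0.1 kcal/mol, in electronic energy in the gas phase: the two values count as about the same. For the level that keeps the reference basis set, with B3LYP-D3(BJ)/def2-SVP as the reference, PBE0-D3(BJ)/def2-SVP//B3LYP-D3(BJ)/def2-SVP gives a barrier, counted from the reactant at its lowest located minimum, that is 2.5 kcal/mol lower, in electronic energy in the gas phase. Then I take the three remaining levels. For the next one, with B3LYP-D3(BJ)/def2-SVP as the reference, M06-2X/def2-TZVP//B3LYP-D3(BJ)/def2-SVP gives a barrier, counted from the reactant at its lowest located minimum, that is 4.9 kcal/mol higher, in electronic energy in the gas phase. I note as well that with B3LYP-D3(BJ)/def2-SVP as the reference, ωB97M-V/def2-TZVP//B3LYP-D3(BJ)/def2-SVP gives a barrier, counted from the reactant at its lowest located minimum, that is 5.6 kcal/mol higher, in electronic energy in the gas phase. And for the last of them, with B3LYP-D3(BJ)/def2-SVP as the reference, ωB97X-D/6-311+G(d,p)//B3LYP-D3(BJ)/def2-SVP gives a barrier, counted from the reactant at its lowest located minimum, that is 6.4 kcal/mol higher, in electronic energy in the gas phase.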